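In `O=[S:5]1(=O)[CH2:1][CH:2]=[C:4](C(F)F)[CH2:8]1>>O=[S:5]=O.FC(F)[C:4]([CH:2]=[CH2:1])=[CH2:8]`, the sulfur atom S5 carries two doubly bonded oxygen atoms and is flanked by the methylene carbons C1 and C8. The step drawn here, read from left to right, is a cheletropic loss of sulfur dioxide from a 3-sulfolene to a diene. The reactant `O=[S:5]1(=O)[CH2:1][CH:2]=[C:4](C(F)F)[CH2:8]1` is a five-membered cyclic sulfone, its ring built from one sulfur atom and four carbon atoms. Next to C1 stands C2, which bears one hydrogen atom. Next to C8 stands C4, which bears the difluoromethyl group, a carbon with two fluorine atoms and one hydrogen atom. The ring's one carbon-carbon double bond joins C2 and C4. The product side holds two separate molecules. One is sulfur dioxide, `O=[S:5]=O`, made up of S5 and its two oxygen atoms. The other is the open-chain diene `[CH2:1]=[CH:2][C:4](=[CH2:8])C(F)F`, whose four-carbon chain runs C1, C2, C4, C8, with C1 and C8 as its terminal carbons. Two bonds break, C1-S5 and C8-S5, and the ring opens. No bond forms between atoms that were apart in the reactant. C1-C2 rises to a double bond, C4-C8 rises to a double bond, and C2-C4 drops to a single bond. The energies are electronic, in the gas phase; both levels are run on one set of geometries, from B3LYP-D3(BJ)/def2-SVP; each reaction energy is taken between the separate, relaxed molecules of the two sides. This step's reaction energy reads 0.9 kcal/mol at B3LYP/def2-SVP and 7.2 kcal/mol at B3LYP-D3(BJ)/def2-SVP: a shift of +6.3 kcal/mol. Within the class, over 493 counted steps, the median shift is +7.6 kcal/mol and eight of ten fall between +6.3 kcal/mol and +10.1 kcal/mol; this step is among those counted and lies at the lower end of that span. As to a further step of the class, the estimate of the reaction energy at B3LYP-D3(BJ)/def2-SVP is the value at B3LYP/def2-SVP plus 7.6 kcal/mol, allowing 2.5 kcal/mol, that span's farthest reach from its median; the margin is on the shift between the two levels alone, not on how accurate either level is. For this step the rule yields 0.9 kcal/mol plus 7.6 kcal/mol, that is 8.5 kcal/mol, where B3LYP-D3(BJ)/def2-SVP gives 7.2 kcal/mol, 1.3 kcal/mol away, inside the margin. B3LYP-D3(BJ)/def2-SVP puts this step's reaction energy too low: on the same geometries ωB97M-V/def2-TZVP gives +17.4 kcal/mol.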